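Which bonds change in the step `O=[C:9]1[O:3][C@@H:10]2[CH:2]=[CH:1][C@@:6]1(F)[CH:7]=[C:4]2C(F)F>>O=[C:9]=[O:3].FC(F)[c:4]1[cH:10][cH:2][cH:1][c:6](F)[cH:7]1`, and how high is its barrier? In the reactant `O=[C:9]1[O:3][C@@H:10]2[CH:2]=[CH:1][C@@:6]1(F)[CH:7]=[C:4]2C(F)F`, fluorine sits on the bridgehead C6, which is also bonded to the carbonyl carbon C9, and the other bridgehead, C10, bears hydrogen and the ring oxygen O3. C4, the alkene carbon next to C10, carries a difluoromethyl group, and C7, between C4 and C6, bears hydrogen. The step drawn here, read from left to right, is a retro-Diels-Alder loss of carbon dioxide from the bicyclic adduct of a 2-pyrone and an alkyne. Three bridges join C6 and C10: C9 with O3, C1 with C2, and C7 with C4. Each of the three rings of the bicycle has six atoms, and C1-C2 and C7-C4 are the drawn carbon-carbon double bonds. Two bonds break: C6-C9 and C10-O3. The bridge of C9 and O3 leaves as carbon dioxide, in which O3-C9 rises to a double bond. The six remaining ring carbons make up a new benzene ring, where C6 bears fluorine, C10 bears hydrogen, and the fluorine and the difluoromethyl group stand meta to each other.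

Electronic energies in the gas phase, barriers from the reactant at its lowest located minimum; both levels on geometries from B3LYP-D3(BJ)/def2-SVP. Between B3LYP/def2-SVP and B3LYP-D3(BJ)/def2-SVP this step's barrier moves by -0.1 kcal/mol: from 13.9 kcal/mol to 13.8 kcal/mol. Over 357 steps of the class, computed alike, that change has a median of -0.4 kcal/mol; its middle eight tenths run from -0.7 kcal/mol to -0.1 kcal/mol: this step lies at the upper edge of that span. The barrier at B3LYP/def2-SVP with the class's median added came within 0.3 kcal/mol of the barrier at B3LYP-D3(BJ)/def2-SVP in eight of ten or more of these steps: allow for as much on a next step of the class. For this step the sum of 13.9 kcal/mol and the median is 13.5 kcal/mol; the barrier at B3LYP-D3(BJ)/def2-SVP is 13.8 kcal/mol, 0.3 kcal/mol away, within the allowance; without the median the distance is 0.1 kcal/mol; on this step the median added makes the miss larger, not smaller. This step is itself among the 357 steps counted.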